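I start with what is drawn. The first reaction is `FC(F)(F)C(F)(F)[CH:5]=[CH2:3].N#Cc1cccc([C:10](=[O:1])[O:6][OH:8])c1>>FC(F)(F)C(F)(F)[C@H:5]1[CH2:3][O:8]1.N#Cc1cccc([C:10]([OH:1])=[O:6])c1`. The second is `CC(=O)O[CH:5]=[CH2:3].N#Cc1cccc([C:10](=[O:1])[O:6][OH:8])c1>>CC(=O)O[C@H:5]1[CH2:3][O:8]1.N#Cc1cccc([C:10]([OH:1])=[O:6])c1`. The peroxy acid is the same in both, with its cyano group out on the ring. C3 is a bare methylene end in both alkenes. C5 carries the group that varies: pentafluoroethyl in one member, acetoxy in the other. In the acetoxy member an oxygen sits on C5. In the pentafluoroethyl member a carbon bearing two fluorines sits there. So the change stands directly on an atom that gains a bond. I list the bonds. C3-O8 forms and C5-O8 forms. O8-O6 breaks and O8-H8 breaks, and H8-O1 forms.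

What would one expect from these structures alone? The forecaster reasoned that the peroxy acid would act as an electrophilic oxidant. It reasoned that barriers should fall as the alkene gets richer in electrons. It expected the lone pair of the acetoxy oxygen to push density toward C3. It expected the five fluorines to pull density out of the double bond. The forecaster concluded that the acetoxy member would have the lower barrier. It expected a clear gap between the two barriers, and it guessed a figure for that gap.

The level is ωB97M-V/def2-TZVP//B3LYP-D3(BJ)/def2-SVP in the gas phase and the energies are given in electronic energy, unless something else is named; a barrier is counted from the separated molecules. The blind forecast that the acetoxy member would have the lower barrier holds: the barrier in electronic energy above the separated molecules at ωB97M-V/def2-TZVP//B3LYP-D3(BJ)/def2-SVP in the gas phase for the acetoxy member, 21.1 kcal/mol, is lower than that for the pentafluoroethyl member, 27.8 kcal/mol. Now the size of the effect. The barrier in electronic energy above the separated molecules at ωB97M-V/def2-TZVP//B3LYP-D3(BJ)/def2-SVP in the gas phase of the acetoxy member lies 6.7 kcal/mol below that of the pentafluoroethyl member. The blind forecast of 5.0 kcal/mol for the gap by which the acetoxy member would lie below the other, both barriers taken in electronic energy above the separated molecules at ωB97M-V/def2-TZVP//B3LYP-D3(BJ)/def2-SVP in the gas phase, came out 1.7 kcal/mol too small, which counts as a hit.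

I want to see each transition state now, bond by bond. Bond orders are Wiberg bond orders in the IAO basis, at B3LYP-D3(BJ)/def2-SVP. The group sits on C5. My next bond is C5-O8. C5-O8 at the transition state of the pentafluoroethyl member, 1.99 Å, is shorter than that bond at the transition state of the acetoxy member, 2.20 Å. Within each member I set that bond beside its partner C3-O8. C5-O8 at the transition state of the pentafluoroethyl member, 1.99 Å, is shorter than C3-O8, 2.03 Å. C5-O8 at the transition state of the acetoxy member, 2.20 Å, is longer than C3-O8, 2.04 Å. C3-O8 and C5-O8 are about equally far along at the transition state of the pentafluoroethyl member.

Then C3-O8 across the pair, and O8-O6, the bond that breaks. The two members are about the same in the C3-O8 distance and the O8-O6 distance, all at the transition state.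

Now H8, which passes between two oxygens. H8-O1 at the transition state of the pentafluoroethyl member, 1.53 Å, is shorter than that bond at the transition state of the acetoxy member, 1.69 Å. O8-H8 at the transition state of the acetoxy member, 1.00 Å, is shorter than that bond at the transition state of the pentafluoroethyl member, 1.04 Å. I want both of its bonds in each member. At the transition state of the pentafluoroethyl member, H8-O1 and O8-H8 are about equally far along. At the transition state of the acetoxy member, H8-O1 and O8-H8 are about equally far along. I set the oxygen-oxygen bond beside O8-H8. At the transition state of the pentafluoroethyl member, O8-O6 is further along than O8-H8, and at the transition state of the acetoxy member, O8-H8 is less advanced than O8-O6.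

How far has the whole set of bonds come? The mean share of their change in bond order that the several forming and breaking bonds have made at the transition state of the acetoxy member, 24%, is smaller than that at the transition state of the pentafluoroethyl member, 32%. The transition state is early in both members. How evenly do they change? The synchronicity at the transition state of the pentafluoroethyl member, 0.77, is larger than that at the transition state of the acetoxy member, 0.63. Where does the step end? The reaction energy in electronic energy between the separate, relaxed molecules of the two sides at ωB97M-V/def2-TZVP//B3LYP-D3(BJ)/def2-SVP in the gas phase for the pentafluoroethyl member, -49.1 kcal/mol, is higher than that for the acetoxy member, -51.9 kcal/mol.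

Does the C5-O8 distance at the transition state go along with the barrier in this pair?

In this pair the lower barrier in electronic energy above the separated molecules at ωB97M-V/def2-TZVP//B3LYP-D3(BJ)/def2-SVP in the gas phase goes with the longer C5-O8 distance at the transition state.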